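How high is the barrier of this step, and how far does the number depend on what surrounds the molecule?

Let us begin with the groups on the atoms that react, as the drawing shows them: `C#C[C@H:7]1[CH:3]=[CH:4][CH2:1]1>>C#C/[CH:7]=[CH:3]\[CH:4]=[CH2:1]`. On the left stands a four-membered carbon ring. C7 carries the ethynyl group and one hydrogen. Its ring neighbour C1 is a methylene carbon with two hydrogens. C3 and C4 are the two alkene carbons of the ring, with one hydrogen each. C7 is bonded to C3 and to C1, and C4 is bonded to C3 and to C1, which closes the ring. The ethynyl group is attached directly to C7, and C7 is a stereocentre in the reactant.

On the right there is no ring at all. An open chain of six carbons runs from the ethynyl group through C7, C3 and C4 to C1, which is now a terminal methylene. The chain is drawn with the ethynyl group and the C4 end cis across C7-C3. Every carbon keeps the hydrogens it had, neither side bears a formal charge, and both sides have the same atoms.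

Now compare the two sides bond by bond. C7-C1 breaks, and the ring opens. C7-C3 rises to a double bond. C4-C1 rises to a double bond. C3-C4 drops to a single bond. No bond forms between atoms that were apart, and the triple bond is drawn alike on both sides. This is one molecule opening by itself, with no partner.

No structure was relaxed in a solvent: each number there rests on single points at the gas-phase geometries and is set against the gas phase; energies are electronic, at B3LYP-D3(BJ)/def2-SVP, the barrier counted from the minimum at the reactant end of the path; 0.5 kcal/mol or less counts as about the same.

The step in question runs from the closed ring to the open chain.

For this ring opening the calculation finds a barrier of 35.3 kcal/mol in the gas phase.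

In the conductor-like model acetonitrile lowers the barrier by 0.5 kcal/mol and toluene lowers it by 0.2 kcal/mol: both count as about the same as in the gas phase.

In SMD acetonitrile leaves the barrier unchanged to the tenth of a kcal/mol and toluene raises it by 0.4 kcal/mol: both count as about the same as in the gas phase.

The two continuum models part most for toluene: SMD gives a barrier 0.6 kcal/mol higher than the conductor-like model.

Charges are IAO charges.

The labelled atoms are C7, the ring carbon bearing the ethynyl group, C1, the ring methylene, and C3 and C4, the two alkene carbons; at them C7-C1 breaks, C7-C3 and C4-C1 rise to double bonds, and C3-C4 drops to a single bond.

The labelled atoms bear about as much charge, whatever its sign, at the transition state as at the reactant end of the path.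

In every 100 steps computed alike whose labelled atoms bear about as much charge, signs aside, at the transition state, acetonitrile in the conductor-like model lowers the barrier in 54, raises it in 13 and leaves it about the same in 33: this step belongs to the 33 with about the same barrier; in SMD acetonitrile leaves this step's barrier about the same.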